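For the step `C1CC1[NH2+:9][BH3-:6].CC(C)[CH:1]=[O:4]>>C1CC1[NH:9][BH2:6].CC(C)[CH2:1][OH:4]`, in which partner A is `[BH3-:6][NH2+:9]C1CC1`, which bears B6, H9, H6 and N9, and partner B is `CC(C)[CH:1]=[O:4]`, which bears C1 and O4, which bonds change, how far has each come at the transition state, how high is the barrier, and where does the step end?

Partner A has the HOMO of partner A at -7.3 eV at B3LYP-D3(BJ)/def2-SVP and the LUMO of partner A at 0.6 eV at B3LYP-D3(BJ)/def2-SVP. Partner B has the HOMO of partner B at -7.0 eV at B3LYP-D3(BJ)/def2-SVP and the LUMO of partner B at -0.7 eV at B3LYP-D3(BJ)/def2-SVP. Which partner gives electrons to the other? Pairing these orbitals across the two partners opens that question: the gap from the HOMO of partner B to the LUMO of partner A at B3LYP-D3(BJ)/def2-SVP, 7.6 eV, is larger than the gap from the HOMO of partner A to the LUMO of partner B at B3LYP-D3(BJ)/def2-SVP, 6.6 eV.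

As drawn, from left to right, this step is a transfer of two hydrogens from an amine borane to a carbonyl group.

The structures show what has to happen. H9 sits on N9 and H6 sits on B6, and both must cross to the carbonyl group: H9 to O4, H6 to C1. Two bonds must form, H9-O4 and H6-C1, and two must break, H9-N9 and B6-H6, while C1-O4 drops to a single bond. C1 carries an isopropyl group. The ring on the amine side has three carbons.

What does the saddle point look like? The calculation locates it with a single imaginary frequency of 724i cm-1, and its structure has 1.36 Å for H9-O4 and 1.38 Å for H6-C1 and 1.15 Å for H9-N9 and 1.38 Å for B6-H6 at the transition state.

How far has each bond come there? Here bond orders are Wiberg bond orders in the IAO basis and charges are IAO charges, at B3LYP-D3(BJ)/def2-SVP. For the hydrogen on nitrogen, H9-O4 has made 30% of its change in bond order at the transition state, and H9-N9 has made 30% of its change in bond order. For the hydrogen on boron, H6-C1 has made 46% of its change in bond order, and B6-H6 has made 48% of its change in bond order. Across the whole set, the four forming and breaking bonds have made 38% of their change in bond order on average, and the saddle point is early.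

Does the step pass through an intermediate stage, and do the two bonds to H9 keep pace? In the calculation, along the path the bonds change in one stage, and along the path H9-O4 and H9-N9 change together.

Now the electrons can be followed: partner A has given up 0.26 e of charge at the transition state, and partner B has taken up 0.26 e of charge at the transition state. The carbonyl oxygen starts with O4 with a charge of -0.41 e at the reactant end of the path and arrives at O4 with a charge of -0.56 e at the transition state.

The remaining questions concern energy, and the level is ωB97M-V/def2-TZVP//B3LYP-D3(BJ)/def2-SVP in the gas phase and the energies are given in enthalpy, unless something else is named; a barrier is counted from the complex of the two partners. What does it cost to bend each partner into its shape at the saddle point? On this point, the electronic distortion energy of partner B at B3LYP-D3(BJ)/def2-SVP in the gas phase, 15.1 kcal/mol, is smaller than that of partner A, 20.6 kcal/mol. Set beside this stands an electronic interaction energy of -39.1 kcal/mol between the two distorted partners at the transition state at B3LYP-D3(BJ)/def2-SVP in the gas phase.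

How high is the barrier? The calculation arrives at a barrier in enthalpy above the complex of the two partners at ωB97M-V/def2-TZVP//B3LYP-D3(BJ)/def2-SVP in the gas phase that comes to 10.4 kcal/mol.

Where does the step end? It closes with a reaction energy in enthalpy between the minima at the two ends of the path at ωB97M-V/def2-TZVP//B3LYP-D3(BJ)/def2-SVP in the gas phase that comes to -15.2 kcal/mol.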